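Student: How do I estimate the barrier and the geometry of the saddle point when a methyl carbamate gives up carbon dioxide in one step?

Tutor: Let me set it as a problem. The reaction is `CC[NH:5][C:7](=O)[O:8][CH3:2]>>CC[NH:5][CH3:2].O=[C:7]=[O:8]`. What barrier above the reactant does the calculation give, and what are the lengths of N5-C2, O8-C2 and N5-C7 at the transition state?

The saddle point and the energies at B97-D3/def2-mSVP are those of the data set of Grambow, Pattanaik and Green: electronic energies in the gas phase, each side as the set optimised it, the molecules of a side together as one complex. The set checked that the motion of the imaginary mode fits the bonds that change and reports no path followed down from the saddle point. Bond orders (Wiberg, IAO basis) and IAO charges are ours, at B3LYP-D3(BJ)/def2-SVP on the set's geometries, as is any energy named at that level.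

Now the solution, beginning with the drawn structures. In the reactant the methyl carbon C2 is bonded to O8, O8 to the carbonyl carbon C7, and C7 to N5, which also bears an ethyl group and a hydrogen. In the products C2 is bonded to N5, and C7 and O8 belong to carbon dioxide. So N5-C2 forms, O8-C2 breaks and N5-C7 breaks. The four reacting atoms N5, C7, O8 and C2 make a ring of four atoms at the transition state.

How high should the barrier be? The forecaster reasoned that a methyl group handed between two heteroatoms in a four-centre arrangement would be costly. It reasoned that cleaving N5-C7 would add to the cost, since it thought this bond to have partial double-bond character. The forecaster expected no great pull from the reaction energy, so it guessed a high barrier.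

The calculation gives a 65.0 kcal/mol barrier above the reactant. On this height: the blind forecast of 55.0 kcal/mol for the barrier came out 10.0 kcal/mol too low. For the two sides the calculation gives a reaction energy of -5.6 kcal/mol. The way back has a 70.6 kcal/mol reverse barrier above the products' complex.

How far are the breaking bonds stretched? The forecaster pictured the methyl group roughly between its two partners, so that O8-C2 should be stretched well beyond a normal bond. It expected N5-C7 to be lengthened to a smaller degree, because it thought the making of carbon dioxide would come somewhat behind the methyl group's departure from oxygen.

The reactant shows O8-C2 at 1.44 Å in the reactant and N5-C7 at 1.37 Å. The saddle point shows 2.14 Å for N5-C2 and 2.09 Å for O8-C2 and 1.50 Å for N5-C7 at the transition state. On the bond from oxygen to methyl: the forecast of 2.05 Å for O8-C2 came out 0.04 Å too short, which counts as a hit. On the bond from nitrogen to the carbonyl carbon: the forecast of 1.75 Å for N5-C7 came out 0.25 Å too long. On these two breaking bonds: at the transition state, N5-C7 is less advanced than O8-C2.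

The answer: a barrier of 65.0 kcal/mol above the reactant at B97-D3/def2-mSVP; N5-C2 at 2.14 Å and O8-C2 at 2.09 Å and N5-C7 at 1.50 Å at the transition state.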